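`F[C:5](/[CH:4]=[CH:2]/CCC[CH:8]=[CH2:1])=[CH2:9]`

C2-C8 and C9-C1 are the two bonds that have to be made in `F[C:5](/[CH:4]=[CH:2]/CCC[CH:8]=[CH2:1])=[CH2:9]>>F[C:5]1=[CH:4][C@H:2]2CCC[C@@H:8]2[CH2:1][CH2:9]1`. Is anything broken as well? In the drawing, no bond is broken outright. C8-C1 drops to a single bond, C5-C9 drops to a single bond and C2-C4 drops to a single bond, while C4-C5 rises to a double bond.

Which atoms meet? C9, C5, C4 and C2 make up the chain of two double bonds, with the fluorine on C5. C8 and C1 are the carbons of the other double bond. C2 and C8 are already tied to each other by a chain of three methylene groups. Closing both new bonds leaves a six-membered ring of C1, C2, C4, C5, C8 and C9, fused to a five-membered ring that holds the three methylene groups.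

What kind of step is this? As drawn, from left to right, this step is an intramolecular Diels-Alder reaction.

Where was its saddle point found? The saddle point and the minima on both sides were optimised at B3LYP-D3(BJ)/def2-SVP, and the ring fusion at that saddle point is trans. Every other level below is a single point on those geometries.

Three questions stay open. What does each change of level do to the barrier? How high is the barrier at each level? What is the reaction energy at each level? For all that comes, unless something else is named, barriers are counted from the reactant at its lowest located minimum and given in electronic energy, in the gas phase, at B3LYP-D3(BJ)/def2-SVP.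

The levels are taken here by their names: one with the B3LYP name, then two that share a functional, then two further functionals. What does a single point at B3LYP/6-31G(d) do to the barrier? In electronic energy in the gas phase, the change from B3LYP-D3(BJ)/def2-SVP to B3LYP/6-31G(d)//B3LYP-D3(BJ)/def2-SVP raises the barrier, counted from the reactant at its lowest located minimum, by 4.3 kcal/mol.

The basis set stays and the functional changes at M06-2X/6-31G(d). What happens to the barrier there? In electronic energy in the gas phase, the change from B3LYP-D3(BJ)/def2-SVP to M06-2X/6-31G(d)//B3LYP-D3(BJ)/def2-SVP raises the barrier, counted from the reactant at its lowest located minimum, by 1.9 kcal/mol.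

And at M06-2X/def2-TZVP, the same functional on another basis set? In electronic energy in the gas phase, the change from B3LYP-D3(BJ)/def2-SVP to M06-2X/def2-TZVP//B3LYP-D3(BJ)/def2-SVP raises the barrier, counted from the reactant at its lowest located minimum, by 4.1 kcal/mol.

Another functional enters with PBE0-D3(BJ)/def2-TZVP, on that same basis set. Which way does this change go? In electronic energy in the gas phase, the change from B3LYP-D3(BJ)/def2-SVP to PBE0-D3(BJ)/def2-TZVP//B3LYP-D3(BJ)/def2-SVP lowers the barrier, counted from the reactant at its lowest located minimum, by 1.3 kcal/mol.

The remaining single point, ωB97X-D/def2-SVP, uses the basis set of the geometry's own level. What does it do? In electronic energy in the gas phase, the change from B3LYP-D3(BJ)/def2-SVP to ωB97X-D/def2-SVP//B3LYP-D3(BJ)/def2-SVP raises the barrier, counted from the reactant at its lowest located minimum, by 3.3 kcal/mol.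

How high, then, are the barriers themselves? On the geometries optimised at B3LYP-D3(BJ)/def2-SVP, the saddle point's and those of the minima on both sides, the barrier in electronic energy above the reactant at its lowest located minimum in the gas phase comes to 26.4 kcal/mol at B3LYP-D3(BJ)/def2-SVP, 30.7 kcal/mol at B3LYP/6-31G(d), 28.3 kcal/mol at M06-2X/6-31G(d), 30.5 kcal/mol at M06-2X/def2-TZVP, 25.1 kcal/mol at PBE0-D3(BJ)/def2-TZVP and 29.7 kcal/mol at ωB97X-D/def2-SVP.

That leaves the energy between the two ends of the path, taken in the same order of levels, with the geometry's own level at the head. The step has a reaction energy of -31.6 kcal/mol at B3LYP-D3(BJ)/def2-SVP in the gas phase, in electronic energy, between the reactant and the product, each at its lowest located minimum. Next comes a reaction energy of -28.7 kcal/mol at B3LYP/6-31G(d)//B3LYP-D3(BJ)/def2-SVP in the gas phase, in electronic energy, between the reactant and the product, each at its lowest located minimum. Then comes a reaction energy of -37.3 kcal/mol at M06-2X/6-31G(d)//B3LYP-D3(BJ)/def2-SVP in the gas phase, in electronic energy, between the reactant and the product, each at its lowest located minimum. Beside it stands a reaction energy of -32.0 kcal/mol at M06-2X/def2-TZVP//B3LYP-D3(BJ)/def2-SVP in the gas phase, in electronic energy, between the reactant and the product, each at its lowest located minimum. After that comes a reaction energy of -38.1 kcal/mol at PBE0-D3(BJ)/def2-TZVP//B3LYP-D3(BJ)/def2-SVP in the gas phase, in electronic energy, between the reactant and the product, each at its lowest located minimum. The series closes with a reaction energy of -39.8 kcal/mol at ωB97X-D/def2-SVP//B3LYP-D3(BJ)/def2-SVP in the gas phase, in electronic energy, between the reactant and the product, each at its lowest located minimum.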